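Which bonds have to be made and broken in this reaction: `Fc1c(F)c(F)c(-c2cc[n:3]cc2)c(F)c1F.C[C:4](=[O:5])[O:1][OH:2]>>Fc1c(F)c(F)c(-c2cc[n+:3]([O-:2])cc2)c(F)c1F.C[C:4]([OH:5])=[O:1]`?

N3-O2 and H2-O5 have to be made, and O2-H2 and O2-O1 have to be broken. As drawn, from left to right, this step is an oxidation of a pyridine at nitrogen to its N-oxide by a peracid.

Start with the pyridine, `Fc1c(F)c(F)c(-c2cc[n:3]cc2)c(F)c1F`. Its six-membered ring holds N3 as its one nitrogen, and N3 is bonded to its two ring neighbours and bears no formal charge. The ring carbon opposite N3 bears a pentafluorophenyl group, a benzene ring with a fluorine on each of its five free carbons.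

The peracid is `C[C:4](=[O:5])[O:1][OH:2]`. A methyl group stands on C4, and C4 carries two oxygens: O5 by a double bond and O1 by a single bond. From O1 the chain runs on to O2, and O2 ends it with H2. O2 is the oxygen that the pyridine receives, and H2 passes from O2 to O5. At C4, O1-C4 rises to a double bond and C4-O5 drops to a single bond.

The products are `[O-:2][n+:3]1ccc(-c2c(F)c(F)c(F)c(F)c2F)cc1` and `C[C:4](=[O:1])[OH:5]`. In the pyridine product, N3 now bears O2, with a formal positive charge on N3 and a formal negative charge on O2. The other product is acetic acid, in which O5 now bears the former H2 and O1 is the carbonyl oxygen.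

Electronic energies in the gas phase, barriers from the separated molecules; both levels on geometries from B3LYP-D3(BJ)/def2-SVP. +1.5 kcal/mol: by so much this step's barrier moves from B3LYP-D3(BJ)/def2-SVP, 13.5 kcal/mol, to B3LYP-D3(BJ)/def2-TZVP, 15.0 kcal/mol. The median move among 58 steps of its class computed alike is +1.5 kcal/mol; eight of ten are found in the span from +1.1 kcal/mol to +3.0 kcal/mol: this step lies inside that span. The class's median added to the barrier at B3LYP-D3(BJ)/def2-SVP estimates the barrier at B3LYP-D3(BJ)/def2-TZVP for a next step computed alike, 1.5 kcal/mol being the allowance: no fewer than eight of ten counted steps lay within the allowance. By themselves this step's two barriers differ by 1.5 kcal/mol; the median puts the sum at 15.0 kcal/mol, a distance of 0.0 kcal/mol: within the allowance. This step is one of the 58 steps counted.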